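What the forecaster had in hand were the two drawn molecules, the bonds that change, the exo arrangement of the approach, and the question put to it. It had no energy, no optimised geometry and no electron count of any kind. The reaction is `O=[N+]([O-])/[CH:4]=[CH:2]/[CH:5]=[CH2:1].C1CC1[CH:7]=[O:6]>>O=[N+]([O-])[C@@H:4]1[CH:2]=[CH:5][CH2:1][O:6][C@H:7]1C1CC1`, and partner A is `[CH2:1]=[CH:5]/[CH:2]=[CH:4]/[N+](=O)[O-]`, which bears C1, C2, C4 and C5, and partner B is `[O:6]=[CH:7]C1CC1`, which bears O6 and C7. Read off the drawing, C4 carries the nitro group and C1 is the methylene end of the four-carbon chain, while C7 carries the cyclopropyl ring and is doubly bonded to O6. In the product, `O=[N+]([O-])[C@@H:4]1[CH:2]=[CH:5][CH2:1][O:6][C@H:7]1C1CC1`, these atoms belong to one ring of six members. C4-C7 forms and C1-O6 forms. C2-C5 rises to a double bond. C4-C2 drops to a single bond, C5-C1 drops to a single bond, and C7-O6 drops to a single bond.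

The forecaster reasoned that the nitro group would drain electron density from the four-carbon chain. It thought that the carbonyl group would itself be poor in electrons, so that neither direction of electron flow should be helped along. The cyclopropyl group was thought to give only weak support, which the forecaster judged unable to make up the deficit. To this the forecaster expected a cost from joining two free molecules into one, and the barrier it guessed was set accordingly. On geometry, the forecaster argued that the carbon-carbon contact should be the more developed of the two at the saddle point, since it thought such bonds generally run ahead in ring closures onto a carbonyl group. It expected the contact to the hard, electronegative oxygen to trail, and it guessed a longer separation there. The forecaster judged that both contacts would still be long while the chain would already be bent out of its resting shape, so that the saddle point should lie in the middle of the path.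

The geometry comes before the energy. In the optimised saddle point the six reacting atoms form a ring, and the carbon-carbon contact appears as C4-C7 measuring 2.18 Å at the transition state. The forecast of 2.05 Å for C4-C7 was 0.13 Å too short, which counts as a hit. At the far end of the path the same contact has settled, with C4-C7 measuring 1.55 Å at the product end of the path. The carbon-oxygen contact is the next to look at: the saddle point has C1-O6 measuring 1.89 Å at the transition state. For this second distance, the forecast of 2.30 Å for C1-O6 was 0.41 Å too long. In the finished ring the calculation has C1-O6 measuring 1.41 Å at the product end of the path.

Lengths of bonds between different elements are hard to set side by side, and a count of shared electrons is the other available measure. A word on definitions is needed here: the charges are IAO charges and the bond orders are of Wiberg's kind, in the IAO basis, at B3LYP-D3(BJ)/def2-SVP. By that measure, C4-C7 has covered 38% of the way to its product bond order at the transition state, and C1-O6 has covered 46% of the way to its product bond order. The guess that the carbon-carbon contact would be the more developed at the saddle point did not hold. The bonds of the old framework can be read at the same point, where the calculation assigns a bond order of 1.48 for C2-C5, alongside a bond order of 1.36 for C4-C2 and a bond order of 1.43 for C7-O6. Over the pair of new bonds, on average the two forming bonds stand at 42% of their change in bond order. Concerning the place of the saddle point along the path, the blind forecast that the transition state would be central holds: the saddle point is central.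

There remains the height of the climb, and for that a convention must be fixed: unless something else is named, an energy here is a free energy (harmonic, 1 M) at M06-2X/def2-TZVP on geometries from B3LYP-D3(BJ)/def2-SVP in the gas phase, and a barrier is counted from the separated molecules. The product side is reached with a reaction energy in free energy (harmonic, 1 M) between the separate, relaxed molecules of the two sides at M06-2X/def2-TZVP//B3LYP-D3(BJ)/def2-SVP in the gas phase that comes to -7.2 kcal/mol. Between the two ends stands a barrier of 38.5 kcal/mol in free energy (harmonic, 1 M) above the separated molecules at M06-2X/def2-TZVP//B3LYP-D3(BJ)/def2-SVP in the gas phase. The blind forecast of 30.0 kcal/mol for the barrier in free energy (harmonic, 1 M) above the separated molecules at M06-2X/def2-TZVP//B3LYP-D3(BJ)/def2-SVP in the gas phase was 8.5 kcal/mol too low.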